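In `COc1ccc(-[n:1]2[n:8][cH:6][n:2][n:3]2)cc1>>COc1ccc([N-:1][N+:8]#[CH:6])cc1.[N:2]#[N:3]` two bonds have to break, C6-N2 and N1-N3, and the drawing shows none forming. As drawn, from left to right, this step is a loss of dinitrogen from a 2-substituted tetrazole to a nitrile imine. What exactly does the drawing commit us to? The reactant carries a ring of five atoms, four of them nitrogen and one carbon, with a methoxy-bearing benzene ring on one nitrogen. That nitrogen is N1, and its ring neighbours are N8 and N3. C6 lies between N8 and N2, and N2 is joined to N3. Cut C6-N2 and N1-N3, and the pair N2 and N3 leaves as dinitrogen. N1, N8 and C6 stay on the benzene ring as an open chain, with a negative formal charge on N1 and a positive one on N8. In the product C6-N8 is drawn as a triple bond, and so is N3-N2 in the departing molecule.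

A sceptic asks next how high the saddle point between these two ends stands, and what such a figure is measured from. An energy needs its terms stated: what follows is electronic energy at ωB97M-V/def2-TZVP on geometries from B3LYP-D3(BJ)/def2-SVP in the gas phase, with each barrier counted from the reactant at its lowest located minimum, wherever nothing else is named. For the climb from the tetrazole to the saddle point, the calculation finds a barrier that comes to 49.2 kcal/mol in electronic energy above the reactant at its lowest located minimum at ωB97M-V/def2-TZVP//B3LYP-D3(BJ)/def2-SVP in the gas phase.

One molecule goes in, so there are no partners to keep apart and no complex to count from. Is there another place to start? The path has a minimum at its reactant end, a starting point of its own. That count brings a barrier that comes to 49.2 kcal/mol in electronic energy above the minimum at the reactant end of the path at ωB97M-V/def2-TZVP//B3LYP-D3(BJ)/def2-SVP in the gas phase.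

Does the figure depend on the method applied to the fixed structures? With the saddle point and the minima on both sides kept as optimised at B3LYP-D3(BJ)/def2-SVP, the barrier in electronic energy above the reactant at its lowest located minimum in the gas phase comes to 41.2 kcal/mol at B3LYP-D3(BJ)/def2-SVP, 40.8 kcal/mol at B3LYP/6-31G(d), 47.9 kcal/mol at PBE0-D3(BJ)/def2-TZVP and 49.2 kcal/mol at ωB97M-V/def2-TZVP. What does each change amount to, measured against the level that made the geometries? Going from B3LYP-D3(BJ)/def2-SVP to B3LYP/6-31G(d)//B3LYP-D3(BJ)/def2-SVP, in electronic energy in the gas phase, moves the barrier, counted from the reactant at its lowest located minimum, by 0.4 kcal/mol: the two values count as about the same. The next comparison keeps the same reference: going from B3LYP-D3(BJ)/def2-SVP to PBE0-D3(BJ)/def2-TZVP//B3LYP-D3(BJ)/def2-SVP, in electronic energy in the gas phase, raises the barrier, counted from the reactant at its lowest located minimum, by 6.7 kcal/mol.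

What remains open is the surrounding medium, and two continuum models are available for each of two solvents. With the first solvent, at B3LYP-D3(BJ)/def2-SVP, in electronic energy, a conductor-like polarizable continuum model of acetonitrile in place of the gas phase raises the barrier, counted from the reactant at its lowest located minimum, by 1.8 kcal/mol, and at B3LYP-D3(BJ)/def2-SVP, in electronic energy, the SMD (solvation model based on density) continuum model of acetonitrile in place of the gas phase raises the barrier, counted from the reactant at its lowest located minimum, by 3.4 kcal/mol. With the second, at B3LYP-D3(BJ)/def2-SVP, in electronic energy, a conductor-like polarizable continuum model of toluene in place of the gas phase raises the barrier, counted from the reactant at its lowest located minimum, by 1.1 kcal/mol, and at B3LYP-D3(BJ)/def2-SVP, in electronic energy, the SMD (solvation model based on density) continuum model of toluene in place of the gas phase raises the barrier, counted from the reactant at its lowest located minimum, by 2.6 kcal/mol.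

Where does the step lead? The path closes with a 19.8 kcal/mol reaction energy in electronic energy between the minima at the two ends of the path at B3LYP-D3(BJ)/def2-SVP in the gas phase. The calculation also reports a 21.3 kcal/mol reaction energy in electronic energy between the minima at the two ends of the path at ωB97M-V/def2-TZVP//B3LYP-D3(BJ)/def2-SVP in the gas phase.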